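Given the reaction `C1([C@H]2[C@H](OCC=1[CH:5]=[CH2:8])C[C@@H](CC2)C)C.C1CCCCC1[C:2]#[N+:3][O-:7]>>[N:3]1[O:7][C@H:5](C2CO[C@@H]3C[C@@H](CC[C@H]3C=2C)C)[CH2:8][C:2]=1C1CCCCC1`, how high is the barrier and how long are the two forming bonds at the transition state?

This is a cycloaddition of a nitrile oxide to a terminal alkene. The substrate carries a vinyl group, with C5 as its internal carbon and C8 as its terminal methylene. C5 is bonded to a carbon of a ring alkene, and the neighbouring alkene carbon bears a methyl group. The ring holding that alkene has six atoms, one of them oxygen, and it is fused to a cyclohexane ring that bears a second methyl group. In the cyclohexyl nitrile oxide, C2 carries the cyclohexyl group and a triple bond to N3, which bears the positive formal charge, while O7 bears the negative one. In the product, C8-C2 and C5-O7 are new bonds. C8-C5 becomes single, and C2-N3 is drawn as a double bond. A new five-membered ring with one oxygen and one nitrogen stands in the product.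

The forecaster had the structures, the changing bonds, the method and the questions, but no number. The forecaster reasoned that conjugation with the ring alkene would lower the barrier somewhat. It judged that the neighbouring methyl group would offset a little of that gain. The forecaster thought the cyclohexyl group would add a slight cost. It reasoned that attraction between the partners would raise the barrier, since the large substrate should bind well to the nitrile oxide. For the transition state, the forecaster expected C8-C2 to be the shorter forming bond, because the terminal carbon should be accessible and should carry the largest orbital coefficient. It expected C5-O7 to be the longer one, since C5 should be the conjugated and less accessible centre.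

OrbMol v2 (a neural network potential) provided the coordinates and energies. The potential imitates ωB97M-V/def2-TZVPD. A small network taught on related steps at the potential's target DFT level corrected geometries and energies alike. The measure is gas-phase electronic energy, from the complex of the two partners.

The height of the step comes next. The computation gives a barrier that comes to 19.1 kcal/mol. The blind forecast of 14.0 kcal/mol for the barrier came out 5.1 kcal/mol too low. For the step as a whole there is a reaction energy that comes to -39.6 kcal/mol, from one end of the path to the other. The barrier is counted from a single arrangement and conformer of the partners, and a lower one may exist.

GFN2-xTB yielded charges and Wiberg bond orders. The two forming bonds have a bond order of 0.28 for C8-C2 at the saddle and a bond order of 0.15 for C5-O7. Beside them, the saddle point has a bond order of 1.62 for C8-C5, a bond order of 2.09 for C2-N3 and a bond order of 1.36 for N3-O7. The substrate has given up electron density at the transition state, while the cyclohexyl nitrile oxide has taken up electron density at the saddle point.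

Now the distances. For the carbon-carbon bond, the optimised structures have C8-C2 measuring 1.50 Å at the path's end and C8-C2 measuring 2.13 Å in the transition state. The guess of 2.22 Å for C8-C2 proved 0.09 Å too long. The carbon-oxygen bond comes with a C5-O7 distance of 1.45 Å at the product end and C5-O7 measuring 2.39 Å at the saddle. The guess of 2.42 Å for C5-O7 was 0.03 Å too long.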